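How far does the barrier of the step `C/[C:1]([CH:8]=[C:6](N)N)=[CH:7]/N>>C[C:1]1=[CH:8][C:6](N)(N)[CH:7]1N` depend on the calculation behind it, and what do I allow for on a next step of the same kind?

The steps classed with this one are steps that start from one molecule, taken from a public data set and computed anew; they share one pattern of bonds with it: a carbon-carbon bond forms, a carbon-carbon single bond becomes a double bond and two carbon-carbon double bonds become single bonds. The class takes in which changing bonds share an atom and leaves out all else in a structure; in size the members go up to 10 non-hydrogen atoms.

Take the drawing as your starting point and look at what sits on the four reacting carbons. C6 carries two amino groups and no hydrogen, and it stands at one end of an open chain of four carbons. C7, at the other end, carries one amino group and one hydrogen. Between them lie C8, with one hydrogen, and C1, with the methyl group. The molecule is a diene: C6-C8 and C1-C7 are its double bonds, and the single bond C1-C8 joins them. In the step, C6-C7 forms between the two chain ends, C6-C8 drops to a single bond, C1-C7 drops to a single bond, and C1-C8 rises to a double bond. The product is a cyclobutene, a ring of four carbons. Its double bond now joins C1, which bears the methyl group, to C8, which bears a hydrogen. C6 is now a saturated ring carbon with its two amino groups, and C7 is a saturated ring carbon with its amino group and its hydrogen.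

The geometries come from B3LYP-D3(BJ)/def2-SVP; the barriers, electronic energies in the gas phase, count from the minimum at the reactant end of the path. From M06-2X/def2-TZVP to ωB97M-V/def2-TZVP this step's barrier goes from 55.3 kcal/mol to 53.3 kcal/mol: by -2.0 kcal/mol. Eight of ten of the 388 steps of its class computed alike show a move between -1.9 kcal/mol and -1.1 kcal/mol, with a median of -1.5 kcal/mol: this step lies under the lower end of that span. What to allow for on a next step of this class computed alike: 0.4 kcal/mol around the barrier at M06-2X/def2-TZVP with the class's median added, as in eight of ten or more of these steps. If nothing is added, this step's barrier at M06-2X/def2-TZVP is 2.0 kcal/mol off the one at ωB97M-V/def2-TZVP; once the median is added the distance is 0.5 kcal/mol (the sum: 53.8 kcal/mol): outside the allowance. The 388 steps counted include this step.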